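What could the forecaster see? It saw the two structures, the bonds that change, the level and the medium, and it saw no number of the calculation. The reaction as drawn is `CC(C)(CC#N)[C:2]#[CH:1].C[BH:6]C>>CC(C)(CC#N)/[CH:2]=[CH:1]/[B:6](C)C`. As drawn, from left to right, this step is a hydroboration of an alkyne by a free monomeric borane, boron and hydrogen adding to one side over four centres. Partner A is `[CH:1]#[C:2]C(C)(C)CC#N`, which bears C1 and C2, and partner B is `C[BH:6]C`, which bears B6 and H6. In the drawing, C1-B6 forms, C2-H6 forms and B6-H6 breaks. Boron ends on the terminal carbon C1, and the hydrogen ends on C2, which carries the quaternary carbon with its two methyl groups and its cyanomethyl arm.

What barrier should such a pair meet? The forecaster reasoned that the methyl groups on boron would weaken its Lewis acidity. It reasoned that the cyano group would withdraw mildly from the alkyne and nudge the barrier up. The forecaster expected the complex to pull the barrier back down, since boron would already lean toward the triple bond there.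

And what should the transition state look like? The forecaster pictured an early transition state. It expected the boron-carbon contact to develop first and the pi bond to be only partly broken. The hydrogen shift should trail behind. B6-H6 should be stretched beyond its normal length, and C2-H6 should still be long. The whole structure should look more like the complex than the product.

How high is the climb? Now the energies: what follows is electronic energy at ωB97M-V/def2-TZVP on geometries from B3LYP-D3(BJ)/def2-SVP in the gas phase wherever nothing else is named, with each barrier counted from the complex of the two partners. The step as a whole comes with a reaction energy of -46.3 kcal/mol in electronic energy between the minima at the two ends of the path at ωB97M-V/def2-TZVP//B3LYP-D3(BJ)/def2-SVP in the gas phase. The calculation arrives at a barrier in electronic energy above the complex of the two partners at ωB97M-V/def2-TZVP//B3LYP-D3(BJ)/def2-SVP in the gas phase that comes to 5.0 kcal/mol. The blind forecast of 8.0 kcal/mol for the barrier in electronic energy above the complex of the two partners at ωB97M-V/def2-TZVP//B3LYP-D3(BJ)/def2-SVP in the gas phase came out 3.0 kcal/mol too high. The saddle point on this path carries a single imaginary frequency of 273i cm-1.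

Where does the cost of reaching that point lie? The electronic distortion energy of partner B at B3LYP-D3(BJ)/def2-SVP in the gas phase, 19.5 kcal/mol, is larger than that of partner A, 6.8 kcal/mol. Against this cost stands an electronic interaction energy of -26.9 kcal/mol between the two distorted partners at the transition state at B3LYP-D3(BJ)/def2-SVP in the gas phase.

What do the changing bonds measure? The bond that breaks starts with B6-H6 measuring 1.22 Å at the reactant end of the path and reaches B6-H6 measuring 1.25 Å at the transition state. The forecast of 1.32 Å for B6-H6 came out 0.07 Å too long, which counts as a hit. For the new bond to hydrogen, the optimised structures have C2-H6 measuring 1.10 Å at the product end of the path, and the saddle point has C2-H6 measuring 1.89 Å at the transition state. The forecast of 1.55 Å for C2-H6 came out 0.34 Å too short. The new bond to boron shows C1-B6 measuring 1.78 Å, and the product end shows C1-B6 measuring 1.56 Å at the product end of the path.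

Which way does charge go between the partners? Charge and bond order need a definition here: by bond order is meant the Wiberg bond order in the IAO basis, by charge the IAO charge, at B3LYP-D3(BJ)/def2-SVP. The frontier orbitals offer the HOMO of partner A at -7.8 eV at B3LYP-D3(BJ)/def2-SVP and the LUMO of partner B at -0.7 eV at B3LYP-D3(BJ)/def2-SVP. The gap from the HOMO of partner B to the LUMO of partner A at B3LYP-D3(BJ)/def2-SVP, 8.6 eV, is larger than the gap from the HOMO of partner A to the LUMO of partner B at B3LYP-D3(BJ)/def2-SVP, 7.1 eV. Partner A has given up 0.25 e of charge at the transition state, and partner B has taken up 0.25 e of charge at the transition state. The boron atom starts with a charge of 0.21 e on B6 at the reactant end of the path and comes to a charge of 0.03 e on B6 at the transition state. The alkyne carbon that takes the hydrogen starts with a charge of -0.01 e on C2 at the reactant end of the path and comes to a charge of 0.11 e on C2 at the transition state.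

What moves in the imaginary mode? C2-H6 makes up 85% of the stretching of the three forming and breaking bonds in the imaginary mode, while C1-B6 makes up 15% of the stretching of the three forming and breaking bonds in the imaginary mode. For the bond that breaks, B6-H6 makes up 1% of the stretching of the three forming and breaking bonds in the imaginary mode.

How far has each bond come at the saddle point? The path runs in two stages through a single transition state, with no minimum between them. The bond order of C2-H6 at the transition state, 0.11, is smaller than that of C1-B6, 0.54. The link between the two alkyne carbons stands at a C1-C2 bond order of 2.31 at the transition state. At the transition state, C1-B6 is further along than C2-H6, and at the transition state, B6-H6 is less advanced than C1-B6. C1-B6 stands at 49% of its change in bond order at the transition state, C2-H6 stands at 11% of its change in bond order, and B6-H6 stands at 19% of its change in bond order. On average the three forming and breaking bonds stand at 26% of their change in bond order. The blind forecast that the transition state would be early holds: this is an early transition state.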